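Same two starting structures on both paths: `C[N-:1][N+:9]#[C:7]C(F)(F)F` and `CC(=O)O[C:2]1=[CH:3]CCC1`. In the open-chain partner, N1 carries the methyl group, N9 stands in the middle and C7 carries the trifluoromethyl group. In the ring partner, C2 carries the acetoxy group and shares the double bond with C3, which carries a hydrogen. The fork is a matter of orientation: the two ends of the chain, N1 and C7, have to meet the two ends of the double bond, and there are two ways to pair them.

The acetoxy-bearing carbon at nitrogen path pairs N1 with C2 and C7 with C3: `C[N-:1][N+:9]#[C:7]C(F)(F)F.CC(=O)O[C:2]1=[CH:3]CCC1>>CC(=O)O[C@@:2]12CCC[C@@H:3]1[C:7](C(F)(F)F)=[N:9][N:1]2C`. The acetoxy-bearing carbon at carbon path pairs them the other way, N1 with C3 and C7 with C2: `C[N-:1][N+:9]#[C:7]C(F)(F)F.CC(=O)O[C:2]1=[CH:3]CCC1>>CC(=O)O[C@:2]12CCC[C@H:3]1[N:1](C)[N:9]=[C:7]2C(F)(F)F`. Written as bonds, the new ones are N1-C2 and C7-C3 on one path, N1-C3 and C7-C2 on the other. Either way, C2-C3 drops to a single bond and a new five-membered ring closes through C7, N9, N1, C2 and C3, fused to the old carbon ring along C2-C3. The two products are `CC(=O)O[C@@]12CCC[C@@H]1C(C(F)(F)F)=NN2C` and `CC(=O)O[C@]12CCC[C@H]1N(C)N=C2C(F)(F)F`.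

Open questions. Which pairing has the lower barrier, and by how much? Do the two transition states differ in where the charge sits? Which product lies lower in energy?

On both paths the reacting atoms at the transition state form a ring of five atoms. Take the acetoxy-bearing carbon at nitrogen path: its optimised saddle point has 2.33 Å for C7-C3 and 2.51 Å for N1-C2 at the transition state of the acetoxy-bearing carbon at nitrogen path. Now the acetoxy-bearing carbon at carbon path, where the calculation finds 2.34 Å for C7-C2 and 2.41 Å for N1-C3 at the transition state of the acetoxy-bearing carbon at carbon path.

Next, the heights of these two saddle points. Barriers are counted from the separated molecules; unless something else is named they are given in electronic energy, in the gas phase, at ωB97M-V/def2-TZVP//B3LYP-D3(BJ)/def2-SVP. In the calculation, the barrier in electronic energy above the separated molecules at ωB97M-V/def2-TZVP//B3LYP-D3(BJ)/def2-SVP in the gas phase on the acetoxy-bearing carbon at nitrogen path, 5.2 kcal/mol, and that on the acetoxy-bearing carbon at carbon path, 4.6 kcal/mol, are about the same. Put as one gap, the barrier in electronic energy above the separated molecules at ωB97M-V/def2-TZVP//B3LYP-D3(BJ)/def2-SVP in the gas phase of the acetoxy-bearing carbon at carbon path and that of the acetoxy-bearing carbon at nitrogen path lie 0.6 kcal/mol apart, which counts as about the same. On the choice of path, the acetoxy-bearing carbon at carbon path and the acetoxy-bearing carbon at nitrogen path lie too close to name a winner.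

What differs at the two saddle points, then? Charge is one place to look. The bond orders are of Wiberg's kind, in the IAO basis and the charges are IAO charges, at B3LYP-D3(BJ)/def2-SVP. Start at C7, the carbon with the trifluoromethyl group: the charge on C7 at the transition state of the acetoxy-bearing carbon at nitrogen path, -0.06 e, is more positive than that at the transition state of the acetoxy-bearing carbon at carbon path, -0.11 e. N1, the nitrogen with the methyl group, comes next: the charge on N1 at the transition state of the acetoxy-bearing carbon at carbon path, -0.15 e, is more positive than that at the transition state of the acetoxy-bearing carbon at nitrogen path, -0.20 e. The carbons of the old double bond carry charges too, and the acetoxy-bearing carbon at nitrogen path has a charge of 0.19 e on C2 at the transition state of the acetoxy-bearing carbon at nitrogen path and a charge of -0.19 e on C3. The acetoxy-bearing carbon at carbon path has a charge of 0.17 e on C2 at the transition state of the acetoxy-bearing carbon at carbon path and a charge of -0.16 e on C3.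

How do the two new bonds of the acetoxy-bearing carbon at carbon path stand relative to each other? C7-C2 and N1-C3 are about equally far along at the transition state of the acetoxy-bearing carbon at carbon path. And where do the saddle points stand between the starting structures and the products? The transition state is early in both paths.

Then the products. In the calculation, the reaction energy in electronic energy between the separate, relaxed molecules of the two sides at ωB97M-V/def2-TZVP//B3LYP-D3(BJ)/def2-SVP in the gas phase on the acetoxy-bearing carbon at carbon path, -77.9 kcal/mol, is higher than that on the acetoxy-bearing carbon at nitrogen path, -80.8 kcal/mol.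

One more look at the barriers. For the same two saddle points, the barrier in electronic energy above the separated molecules at B3LYP-D3(BJ)/def2-SVP in the gas phase on the acetoxy-bearing carbon at nitrogen path, -0.5 kcal/mol, and that on the acetoxy-bearing carbon at carbon path, -1.1 kcal/mol, are about the same.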